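Exam question: through which bond changes does `C1C[N+:4]([O-:8])=[CH:6]C1.CC[C:9](C(F)F)=[O:7]>>CC[C@@:9]1(C(F)F)[O:8][N:4]2CCC[C@@H:6]2[O:7]1` pass, and how high is its barrier?

C6-O7 and O8-C9 have to form, while C6-N4 drops to a single bond and O7-C9 drops to a single bond. The step drawn here, read from left to right, is a 1,3-dipolar cycloaddition of a nitrone to a carbonyl group. Partner A is `[O-:8][N+:4]1=[CH:6]CCC1`, which bears N4, C6 and O8, and partner B is `CC[C:9](=[O:7])C(F)F`, which bears O7 and C9.

Partner A is a five-membered ring with a formal positive charge on its nitrogen and a formal negative charge on its oxygen. C6 carries one hydrogen, and C9 carries an ethyl group and a difluoromethyl group. N4 stays joined to C6 and O8, and C9 stays joined to O7. The product holds two rings that share N4 and C6, and C9 ends up bearing both O7 and O8.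

How long are the two new bonds at the transition state? The optimised transition state, of exo shape, has 1.97 Å for C6-O7 and 1.74 Å for O8-C9 at the transition state. Against that stand a C6-O7 distance of 1.43 Å at the product end of the path and an O8-C9 distance of 1.44 Å.

The bond orders are of Wiberg's kind, in the IAO basis and the charges are IAO charges, at B3LYP-D3(BJ)/def2-SVP. How far has each new bond come? In these terms, the calculation has a bond order of 0.37 for C6-O7 at the transition state and a bond order of 0.56 for O8-C9. C6-O7 stands at 38% of its change in bond order, and O8-C9 stands at 59% of its change in bond order. For the two bonds drawn double in the partners, the structure has a bond order of 1.39 for C6-N4 and a bond order of 1.34 for O7-C9.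

Where on the path does this structure lie, and does the path pass through an intermediate? The saddle point is central, and along the path the bonds change in one stage.

Which partner gives electrons? Partner A has given up 0.22 e of charge at the transition state, and the gap from the HOMO of partner A to the LUMO of partner B at B3LYP-D3(BJ)/def2-SVP, 4.5 eV, is smaller than the gap from the HOMO of partner B to the LUMO of partner A at B3LYP-D3(BJ)/def2-SVP, 7.0 eV.

Now the energies. The level is ωB97M-V/def2-TZVP//B3LYP-D3(BJ)/def2-SVP in the gas phase and the energies are given in electronic energy, unless something else is named; a barrier is counted from the complex of the two partners. What does it cost to bend each partner into shape? The electronic distortion energy of partner A at B3LYP-D3(BJ)/def2-SVP in the gas phase, 21.0 kcal/mol, and that of partner B, 21.4 kcal/mol, are about the same. Against this cost stands an electronic interaction energy of -44.7 kcal/mol between the two distorted partners at the transition state at B3LYP-D3(BJ)/def2-SVP in the gas phase.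

How high is the step, and where does it end? The calculation gives a barrier in electronic energy above the complex of the two partners at ωB97M-V/def2-TZVP//B3LYP-D3(BJ)/def2-SVP in the gas phase that comes to 10.4 kcal/mol. The step closes with a reaction energy of -11.3 kcal/mol in electronic energy between the minima at the two ends of the path at ωB97M-V/def2-TZVP//B3LYP-D3(BJ)/def2-SVP in the gas phase.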